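Bonds to keep track of in `C1CC[C:7]2(C1)[O:1][O:3][O:4][CH2:6]2>>[O+:4]([O-:3])=[CH2:6].C1CC[C:7](=[O:1])C1`: C6-C7 and O3-O1 break, and C6-O4 and O1-C7 each rise to a double bond.

The step drawn here, read from left to right, is a cycloreversion of a primary ozonide to a carbonyl oxide and a carbonyl compound.

Left side, for my own later reading: `C1CC[C:7]2(C1)[CH2:6][O:4][O:3][O:1]2`. It is a spiro compound: a five-membered ring with three oxygens in a row shares one carbon with a cyclopentane ring. Walking round the oxygen ring by label: C7 is the spiro carbon, O1 sits on it, O3 sits on O1, O4 sits on O3, C6 sits on O4, and C6 is joined back to C7.

Now what each reacting atom carries as drawn. C7 has no hydrogen: besides O1 and C6, its two remaining bonds go to methylene groups of the cyclopentane ring. C6 is a bare methylene carbon, with two hydrogens and nothing beyond O4 and C7. The three oxygens carry no substituents at all: O1 has C7 and O3 as neighbours, O3 has O1 and O4, and O4 has O3 and C6. So the two ring carbons differ as drawn: one is a ring carbon of the carbocycle with two alkyl arms, and the other is an unsubstituted methylene.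

Now the account of the step. C6-C7 breaks, and O3-O1 breaks. Cutting the oxygen ring at those two places leaves two fragments, so one molecule becomes two. The first fragment holds C6, O4 and O3. C6-O4 rises to a double bond, O4 carries a formal plus charge, O3 carries a formal minus charge, and O3 stays attached to O4. That fragment is the one-carbon carbonyl oxide `C=[O+][O-]`, neutral overall. The other fragment holds C7, O1 and the carbocycle. O1-C7 rises to a double bond, and the result is the ketone cyclopentanone `O=C1CCCC1`. None of the four listed bonds lies inside the cyclopentane ring, which passes through the step with its five carbons intact. The tally for the step: two bonds break, two gain in order, and no bond appears between atoms that were apart in the reactant.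

A bond's progress is the share made of its change in Wiberg bond order from end to end of the path; the energies, electronic, in the gas phase, at B3LYP-D3(BJ)/def2-SVP, count from the minimum at the reactant end of the path.

The barrier comes to 17.9 kcal/mol, the reaction energy to -13.9 kcal/mol.

The saddle point in numbers: C6-C7 1.90 Å (bond order 0.51) and O3-O1 2.11 Å (bond order 0.34).

56%: so far, on the mean, the two breaking bonds have come at the saddle point; over 32 steps of the class, computed alike, the median is 54%, and the middle eight tenths run from 53% to 58%: this step lies inside that span.

These steps split at their median reaction energy, -10.1 kcal/mol: the more downhill half has its saddle points at a median of 54%, the other half at 56%: in this class the bonds have come less far at the saddle points of the more downhill steps; this step is of the more downhill half.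

Three classes computed alike, in the order of their median reaction energies, each with that median and with the median of how far the bonds have come at its saddle points: 258 steps of the kind a 1,3-dipolar cycloaddition of an azomethine ylide to an alkene: -43.0 kcal/mol, 27%; this step's own class, 32 steps: -10.1 kcal/mol, 54%; 58 steps of the kind a 1,5-electrocyclisation of a vinyldiazo compound to a 3H-pyrazole: -2.4 kcal/mol, 41%.

In 0 of every 100 steps of this step's class the bond that stands in C6-C7's place is further along at the saddle point than the one in O3-O1's, in 91 the other way round; in 9 the two are level or no call can be made; in this step O3-O1 is the further along. At the more reliable ωB97M-V/def2-TZVP the median reaction energy for the 1,3-dipolar cycloaddition of an azomethine ylide to an alkene would be about -52 kcal/mol in place of -43.0 kcal/mol. At ωB97M-V/def2-TZVP the median reaction energy for the 1,5-electrocyclisation of a vinyldiazo compound to a 3H-pyrazole would be about -9 kcal/mol in place of -2.4 kcal/mol.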